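Study note on one step: `O=[C:9]=[C:4](F)F.CCOC(=O)[C:5]#[CH:6]>>CCOC(=O)[C:5]1=[CH:6][C:4](F)(F)[C:9]1=O`. Partner A is `O=[C:9]=[C:4](F)F`, which bears C4 and C9, and partner B is `[CH:6]#[C:5]C(=O)OCC`, which bears C5 and C6. Reading the drawing: C4 carries two fluorines and is double-bonded to C9, and C9 is double-bonded to the oxygen. In partner B, C5 carries the ester group, C6 carries the lone hydrogen, and a triple bond joins them. As drawn, from left to right, this step is a [2+2] cycloaddition of a ketene with an alkyne to a cyclobutenone. The product is drawn with a four-membered ring that holds a carbonyl group and one carbon-carbon double bond. Tracing the atoms: C9, the carbon with the oxygen, ends up bonded to the ester-bearing C5, and C4, the carbon with the fluorines, ends up bonded to C6. Two bonds form, C4-C6 and C9-C5. C4-C9 drops to a single bond, and C5-C6 is drawn triple on the left and double on the right.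

A note on terms: by bond order is meant the Wiberg bond order in the IAO basis, by charge the IAO charge, at B3LYP-D3(BJ)/def2-SVP. What is open? Do the two new bonds grow in step, or does one run ahead, and which? Which partner gives electrons to the other? What does it cost to bend each one into shape? How high is the climb, and where does the step end?

Now the saddle point. It has a single imaginary frequency of 348i cm-1, and the forming bonds there measure 2.80 Å for C4-C6 and 1.97 Å for C9-C5 at the transition state. For scale, the product structure has a C9-C5 distance of 1.51 Å at the product end of the path and a C4-C6 distance of 1.52 Å. In bond order, the calculation has C9-C5 with a bond order of 0.34 at the transition state and C4-C6 with a bond order of 0.11. The multiple bonds of the partners appear as C4-C9 with a bond order of 1.45 and C5-C6 with a bond order of 2.47. How far is that on the way from one end to the other? C9-C5 stands at 34% of its change in bond order, and C4-C6 stands at 11% of its change in bond order. The two forming bonds have made 22% of their change in bond order on average, and this is an early transition state. Along the path C4-C6 lags behind C9-C5, and the path runs in two stages through a single transition state, with no minimum between them. What moves in the imaginary mode? Of the stretching of the two forming bonds in the imaginary mode, C9-C5 makes up 98%.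

Next, the electrons. Partner B has given up 0.16 e of charge at the transition state, and partner A has taken up 0.16 e of charge at the transition state. And the frontier orbitals of the two partners? The gap from the HOMO of partner A to the LUMO of partner B at B3LYP-D3(BJ)/def2-SVP, 5.2 eV, and the gap from the HOMO of partner B to the LUMO of partner A at B3LYP-D3(BJ)/def2-SVP, 5.0 eV, are about the same.

Now the energies: the level is ωB97M-V/def2-TZVP//B3LYP-D3(BJ)/def2-SVP in the gas phase, the energies are given in electronic energy and a barrier is counted from the complex of the two partners, unless something else is named. For the height of the climb, the calculation gives a barrier of 15.2 kcal/mol at ωB97M-V/def2-TZVP//B3LYP-D3(BJ)/def2-SVP in the gas phase, in electronic energy, above the complex of the two partners. What does the bending cost each partner? The electronic distortion energy of partner B at B3LYP-D3(BJ)/def2-SVP in the gas phase, 4.0 kcal/mol, is smaller than that of partner A, 13.4 kcal/mol. The 13.4 kcal/mol of electronic energy to distort partner A, the 4.0 kcal/mol of electronic energy to distort partner B and the electronic interaction energy of -11.2 kcal/mol between them add up to the barrier of 6.2 kcal/mol in electronic energy above the separated molecules at B3LYP-D3(BJ)/def2-SVP in the gas phase. Where does the step end? The two ends of the path are separated by a -69.8 kcal/mol reaction energy at ωB97M-V/def2-TZVP//B3LYP-D3(BJ)/def2-SVP in the gas phase, in electronic energy, between the minima at the two ends of the path.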